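Note to self: one saddle point, several levels. In `C[CH:5]=[N+:8]=[N-:3]`, C5 carries one methyl group and one hydrogen and is bonded to N8, with N3 at the end of the chain. In `C[C:4](C)=[CH:2]C1OCCO1`, C4 carries two methyl groups, and C2 carries one hydrogen and a five-membered ring holding two oxygens. The step as drawn: `C[CH:5]=[N+:8]=[N-:3].C[C:4](C)=[CH:2]C1OCCO1>>C[C@H:5]1[N:8]=[N:3][C:4](C)(C)[C@@H:2]1C1OCCO1`. The step drawn here, read from left to right, is a 1,3-dipolar cycloaddition of a diazo compound to an alkene.

Two bonds form, C5-C2 and N3-C4. C2-C4 drops to a single bond, and so does C5-N8. The methyl groups and the oxygen ring stay where they are, now on a new five-membered ring. At the saddle point, the reacting atoms form a ring of five atoms. That saddle point and the minima on both sides were optimised at B3LYP-D3(BJ)/def2-SVP, and every other level here is a single point on those structures.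

How high is the barrier at the level of the geometry? What does each other level give for the same saddle point? And how far does each stand from the geometry's own level? Unless something else is named, an energy here is an electronic energy at B3LYP-D3(BJ)/def2-SVP in the gas phase and a barrier is counted from the separated molecules.

The starting point for these notes is a barrier of 8.3 kcal/mol at B3LYP-D3(BJ)/def2-SVP in the gas phase, in electronic energy, above the separated molecules. The first single point on these structures comes to a barrier of 17.6 kcal/mol at B3LYP/def2-SVP//B3LYP-D3(BJ)/def2-SVP in the gas phase, in electronic energy, above the separated molecules. A change of basis set leads to a barrier of 12.2 kcal/mol at B3LYP-D3(BJ)/def2-TZVP//B3LYP-D3(BJ)/def2-SVP in the gas phase, in electronic energy, above the separated molecules. A different functional on that basis set has a barrier of 14.2 kcal/mol at M06-2X/def2-TZVP//B3LYP-D3(BJ)/def2-SVP in the gas phase, in electronic energy, above the separated molecules. A third functional enters with two basis sets. With the first of them, the calculation returns a barrier of 11.5 kcal/mol at ωB97X-D/def2-SVP//B3LYP-D3(BJ)/def2-SVP in the gas phase, in electronic energy, above the separated molecules. With the second, the step has a barrier of 12.8 kcal/mol at ωB97X-D/6-311+G(d,p)//B3LYP-D3(BJ)/def2-SVP in the gas phase, in electronic energy, above the separated molecules.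

Now the two ends of the path, in the same order. The geometry's own level gives a reaction energy of -40.1 kcal/mol at B3LYP-D3(BJ)/def2-SVP in the gas phase, in electronic energy, between the separate, relaxed molecules of the two sides. The first single point has a reaction energy of -31.0 kcal/mol at B3LYP/def2-SVP//B3LYP-D3(BJ)/def2-SVP in the gas phase, in electronic energy, between the separate, relaxed molecules of the two sides. The change of basis set leads to a reaction energy of -34.0 kcal/mol at B3LYP-D3(BJ)/def2-TZVP//B3LYP-D3(BJ)/def2-SVP in the gas phase, in electronic energy, between the separate, relaxed molecules of the two sides. The second functional comes to a reaction energy of -41.7 kcal/mol at M06-2X/def2-TZVP//B3LYP-D3(BJ)/def2-SVP in the gas phase, in electronic energy, between the separate, relaxed molecules of the two sides. The third functional has a reaction energy of -47.7 kcal/mol at ωB97X-D/def2-SVP//B3LYP-D3(BJ)/def2-SVP in the gas phase, in electronic energy, between the separate, relaxed molecules of the two sides on its first basis set. Its second basis set brings a reaction energy of -45.6 kcal/mol at ωB97X-D/6-311+G(d,p)//B3LYP-D3(BJ)/def2-SVP in the gas phase, in electronic energy, between the separate, relaxed molecules of the two sides.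

Last, each barrier against the geometry's own level, same order again. For the first single point, in electronic energy in the gas phase, the change from B3LYP-D3(BJ)/def2-SVP to B3LYP/def2-SVP//B3LYP-D3(BJ)/def2-SVP raises the barrier, counted from the separated molecules, by 9.3 kcal/mol. With the change of basis set, in electronic energy in the gas phase, the change from B3LYP-D3(BJ)/def2-SVP to B3LYP-D3(BJ)/def2-TZVP//B3LYP-D3(BJ)/def2-SVP raises the barrier, counted from the separated molecules, by 3.9 kcal/mol. For the second functional, in electronic energy in the gas phase, the change from B3LYP-D3(BJ)/def2-SVP to M06-2X/def2-TZVP//B3LYP-D3(BJ)/def2-SVP raises the barrier, counted from the separated molecules, by 5.9 kcal/mol. For the third functional on its first basis set, in electronic energy in the gas phase, the change from B3LYP-D3(BJ)/def2-SVP to ωB97X-D/def2-SVP//B3LYP-D3(BJ)/def2-SVP raises the barrier, counted from the separated molecules, by 3.2 kcal/mol. And on its second basis set, in electronic energy in the gas phase, the change from B3LYP-D3(BJ)/def2-SVP to ωB97X-D/6-311+G(d,p)//B3LYP-D3(BJ)/def2-SVP raises the barrier, counted from the separated molecules, by 4.5 kcal/mol.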